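Question: in `Br[C:9]([CH:1]=[CH2:2])=[CH2:7].CC(C)(C)[C:3](c1ccccc1)=[S:5]>>CC(C)(C)[C@@:3]1(c2ccccc2)[CH2:2][CH:1]=[C:9](Br)[CH2:7][S:5]1`, which bonds change between the labelled atoms, and what does the calculation give for the barrier of this step?

C2-C3 and C7-S5 have to be made, and the double bonds C2-C1, C9-C7 and C3-S5 each have to drop to a single bond, while C1-C9 rises to a double bond. The step drawn here, read from left to right, is a hetero-Diels-Alder reaction of a diene with a thiocarbonyl compound.

The diene is an open chain of four carbons in the order C2, C1, C9, C7. Its two ends, C2 and C7, are methylene groups; C1 carries one hydrogen, and C9 carries the bromine. The bromine therefore makes the two ends different, and the drawing says which end meets which atom of the partner. The thiocarbonyl compound has a carbon, C3, double-bonded to sulfur, S5, and C3 also carries a tert-butyl group and a phenyl group. S5 attaches at C7, the methylene end next to the bromine-bearing C9, and C3 attaches at C2, the methylene end next to C1.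

The product is a six-membered ring made of five carbons and one sulfur atom. C3 now bears the tert-butyl group, the phenyl group, S5 and C2, and it is a stereocentre drawn in one configuration. The bromine now stands on a carbon of the ring's double bond. At the transition state the reacting atoms form a ring of six atoms, and its shape is exo, with phenyl as the reference group.

Electronic energies in the gas phase, barriers from the separated molecules; both levels on geometries from B3LYP-D3(BJ)/def2-SVP. From B3LYP-D3(BJ)/def2-SVP to B3LYP-D3(BJ)/def2-TZVP this step's barrier goes from 8.0 kcal/mol to 11.0 kcal/mol: by +3.0 kcal/mol. The moves of 148 steps computed alike in its class have the median +3.6 kcal/mol; the middle eight tenths reach from +2.6 kcal/mol to +4.5 kcal/mol: this step lies inside that span. Take the barrier at B3LYP-D3(BJ)/def2-SVP of a next step computed alike and add the median of its class; the barrier at B3LYP-D3(BJ)/def2-TZVP should lie within 1.0 kcal/mol of that: in the class itself that held for eight of ten or more of the steps. Left as they are, this step's two barriers are 3.0 kcal/mol apart; the class's median added gives a sum of 11.6 kcal/mol, 0.6 kcal/mol away: within the allowance. This step is itself among the 148 steps counted.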